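`CC(C)/[CH:5]=[S+:8]/[O-:1].CC(=O)[C:2]#[CH:9]`

Let us begin with what we can read off the board. C5 carries an isopropyl group and one hydrogen and is double-bonded to S8, and S8 carries O1, with a positive charge on sulfur and a negative one on oxygen. Across from it stands a triple bond between C2 and C9, with an acetyl group on C2 and one hydrogen on C9. We write the step out in full: `CC(C)/[CH:5]=[S+:8]/[O-:1].CC(=O)[C:2]#[CH:9]>>CC(=O)[C:2]1=[CH:9][C@H:5](C(C)C)[S:8][O:1]1`.

As drawn, from left to right, this step is a 1,3-dipolar cycloaddition of a sulfine (a thiocarbonyl oxide) to an alkyne.

As drawn, C5-C9 and O1-C2 are the two new bonds, and C5-S8 drops to a single bond. The product ring holds five atoms, C2, C9, C5, S8 and O1, with a double bond between C2 and C9.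

How hard should this be? The forecaster reasoned that a sulfine would be a fairly reactive dipole. It should meet an electron-poor alkyne across a small frontier-orbital gap. The isopropyl group should hinder the approach only modestly. The forecaster expected the barrier to lie beneath that of an unactivated alkyne.

And the energy released? The forecaster reasoned that a weak carbon-sulfur pi bond and one alkyne pi bond would give way to two sigma bonds. The charge separation of the dipole should vanish as well. A weakish sulfur-oxygen single bond should be a cost on the other side. The forecaster expected a clearly exothermic step, though less exothermic than an all-carbon analogue.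

To talk about height we need a convention: barriers are counted from the separated molecules; unless something else is named they are given in electronic energy, in the gas phase, at ωB97M-V/def2-TZVP//B3LYP-D3(BJ)/def2-SVP. On that footing the calculation gives a barrier in electronic energy above the separated molecules at ωB97M-V/def2-TZVP//B3LYP-D3(BJ)/def2-SVP in the gas phase that comes to 17.3 kcal/mol.

The blind forecast of 14.0 kcal/mol for the barrier in electronic energy above the separated molecules at ωB97M-V/def2-TZVP//B3LYP-D3(BJ)/def2-SVP in the gas phase lies 3.3 kcal/mol under the calculated value.

Now we walk through the kinds of energy. Zero-point motion brings us to a barrier in electronic energy with zero-point energy above the separated molecules at ωB97M-V/def2-TZVP//B3LYP-D3(BJ)/def2-SVP in the gas phase that comes to 18.3 kcal/mol. The next entry on the board is a barrier in enthalpy above the separated molecules at ωB97M-V/def2-TZVP//B3LYP-D3(BJ)/def2-SVP in the gas phase that comes to 17.9 kcal/mol. Then we write a barrier in free energy (harmonic, 1 atm) above the separated molecules at ωB97M-V/def2-TZVP//B3LYP-D3(BJ)/def2-SVP in the gas phase that comes to 31.0 kcal/mol.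

The treatment of low modes after Grimme places each vibration's entropy between that of a harmonic oscillator and that of a free rotor, the softer the vibration the nearer to the rotor, while zero-point energy and enthalpy stay harmonic. With it we have a barrier in free energy (low modes after Grimme, 1 atm) above the separated molecules at ωB97M-V/def2-TZVP//B3LYP-D3(BJ)/def2-SVP in the gas phase that comes to 31.8 kcal/mol.

Changing the standard state, we arrive at a barrier in free energy (harmonic, 1 M) above the separated molecules at ωB97M-V/def2-TZVP//B3LYP-D3(BJ)/def2-SVP in the gas phase that comes to 29.1 kcal/mol. Its partner with the low modes treated is a barrier in free energy (low modes after Grimme, 1 M) above the separated molecules at ωB97M-V/def2-TZVP//B3LYP-D3(BJ)/def2-SVP in the gas phase that comes to 29.9 kcal/mol.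

From where do we count? The two partners also form a complex, and from that minimum the calculation has a barrier in electronic energy above the complex of the two partners at ωB97M-V/def2-TZVP//B3LYP-D3(BJ)/def2-SVP in the gas phase that comes to 22.8 kcal/mol. Its free-energy counterpart is a barrier in free energy (harmonic, 1 M) above the complex of the two partners at ωB97M-V/def2-TZVP//B3LYP-D3(BJ)/def2-SVP in the gas phase that comes to 25.2 kcal/mol. Counted from the complex of the two partners the barrier in electronic energy at B3LYP-D3(BJ)/def2-SVP in the gas phase is 9.0 kcal/mol higher than counted from the separated molecules. The depth of the complex is no sharp number here: in a double-zeta basis close partners borrow each other's basis functions, and that lowers both the complex and the transition state by a few kcal/mol against the separated molecules.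

Where does the step lead? The separate molecules show a reaction energy in electronic energy between the separate, relaxed molecules of the two sides at ωB97M-V/def2-TZVP//B3LYP-D3(BJ)/def2-SVP in the gas phase that comes to -57.1 kcal/mol.

The blind forecast of -42.0 kcal/mol for the reaction energy in electronic energy between the separate, relaxed molecules of the two sides at ωB97M-V/def2-TZVP//B3LYP-D3(BJ)/def2-SVP in the gas phase lies 15.1 kcal/mol over the calculated value.

The path itself has a reaction energy in electronic energy between the minima at the two ends of the path at ωB97M-V/def2-TZVP//B3LYP-D3(BJ)/def2-SVP in the gas phase that comes to -51.7 kcal/mol. Its geometry level gives a reaction energy in electronic energy between the minima at the two ends of the path at B3LYP-D3(BJ)/def2-SVP in the gas phase that comes to -62.0 kcal/mol.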